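This chain carries a dimethyl acetal at one end and a methyl group at the other, and its reaction as drawn is `COC(OC)/[CH:7]=[CH:8]/[CH2:5][CH2:4]/[CH:9]=[CH:3]/C>>COC(OC)[C@@H:7]([C@H:3](C)[CH:9]=[CH2:4])[CH:8]=[CH2:5]`. Read the left side starting from the acetal carbon. That carbon is attached to C7, and C7 is doubly bonded to C8. C8 is attached to the methylene carbon C5, C5 to the methylene carbon C4, and C4 to C9. C9 is doubly bonded to C3, which bears the methyl group. The molecule is therefore a diene with two methylene groups between its two double bonds, and both double bonds are drawn trans. Each alkene has one outer end with a substituent: C7 has the acetal carbon and C3 has the methyl group. C8 and C9 each carry one hydrogen and stand next to the methylene pair.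

What has to happen to reach the right side? In the product C3 and C7 are joined, so C3-C7 forms. C4 and C5 have parted, so C4-C5 breaks. The two methylene carbons are now the ends of two vinyl groups: C9-C4 rises to a double bond and C5-C8 rises to a double bond. At the old double bonds, C3-C9 drops to a single bond and C8-C7 drops to a single bond. One bond forms, one bond breaks, and two double bonds change place. Nothing enters and nothing leaves, and this is a Cope rearrangement. The acetal oxygens and their methyl groups are spectators, with no bond changing at them. In the product C7 holds the acetal carbon, a vinyl group and C3, while C3 holds the methyl group and the other vinyl group. Both are drawn as stereocentres, side by side. At the saddle point the reacting atoms form a ring of six atoms, in a chair.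

Energies are electronic, at B3LYP-D3(BJ)/def2-SVP; the barrier is counted from the minimum at the reactant end of the path; each number in a solvent rests on single points at the gas-phase geometries and is set against the gas phase; 0.5 kcal/mol or less counts as about the same. The calculation finds a barrier of 33.7 kcal/mol in the gas phase. The conductor-like model raises the barrier by 0.4 kcal/mol in acetonitrile and raises it by 0.3 kcal/mol in toluene: both count as about the same as in the gas phase. SMD raises the barrier by 1.3 kcal/mol in acetonitrile and raises it by 1.3 kcal/mol in toluene. Between the conductor-like model and SMD the barrier differs most for toluene: by 1.0 kcal/mol, SMD's being the higher. Charges are IAO charges. The labelled atoms are the alkene carbons C7, C8, C9 and C3 and the methylene carbons C4 and C5 of the reactant as drawn: C3-C7 forms, C4-C5 breaks, C9-C4 and C5-C8 rise to double bonds, and C3-C9 and C8-C7 drop to single bonds. The labelled atoms bear about as much charge, whatever its sign, at the transition state as at the reactant end of the path: within 0.10 e. In every 100 of the 8,461 steps computed alike whose labelled atoms bear about as much charge, signs aside, at the transition state, within 0.10 e, acetonitrile in the conductor-like model lowers the barrier in 54, raises it in 13 and leaves it about the same in 33: this step belongs to the 33 with about the same barrier; in SMD acetonitrile raises this step's barrier.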